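Which bonds change, and between which labelled atoms, when a trifluoromethyl alkyne adds to a bromoborane? The alkyne, `FC(F)(F)[C:8]#[CH:7]`, carries the trifluoromethyl group on C8 and a single hydrogen on C7, the terminal carbon of the triple bond. The bromoborane, `c1ccc2c(c1)O[B:6]([Br:1])O2`, has B6 bonded to Br1 and to two oxygens. Those oxygens sit on neighbouring carbons of a benzene ring, and they form a five-membered ring with B6 and those two carbons. B6 has three neighbours, and Br1 is its one neighbour outside that ring. The reaction as drawn is `FC(F)(F)[C:8]#[CH:7].c1ccc2c(c1)O[B:6]([Br:1])O2>>FC(F)(F)/[C:8](=[CH:7]/[Br:1])[B:6]1Oc2ccccc2O1`. The step drawn here, read from left to right, is a haloboration of an alkyne, boron and the halogen adding to one side over four centres. The two reactants combine into one product, atom for atom. On the boron side, the new bond C8-B6 forms at the carbon that bears the trifluoromethyl group. On the halogen side, C7-Br1 forms at the carbon that bears the hydrogen. B6-Br1 breaks. C8-C7, a triple bond in the alkyne, is a double bond in the product. Each of the two alkyne carbons has two neighbours in the reactant and three in the product. B6 has C8 and the two oxygens as its three neighbours. Across the double bond of `FC(F)(F)/[C:8](=[CH:7]/[Br:1])[B:6]1Oc2ccccc2O1`, Br1 and B6 stand cis, and the trifluoromethyl group stands cis to the hydrogen. A solvent model enters by single points alone, on the geometries optimised in the gas phase; the zero of every barrier is the separated molecules; one level serves throughout, B3LYP-D3(BJ)/def2-SVP, and the energies are electronic. For this step a barrier of 22.7 kcal/mol in the gas phase stands beside one of 20.8 kcal/mol in a conductor-like polarizable continuum model of acetonitrile: a change of -1.9 kcal/mol. With 56 steps of this class counted, the same change of medium shifts the barrier by -3.3 kcal/mol in the median, and by -5.6 kcal/mol to -1.0 kcal/mol in eight of ten; this step is one of the counted; it lies within that span. When a further step of the class is taken up, take 3.3 kcal/mol off its barrier in the gas phase to estimate the one in the conductor-like model of acetonitrile, plus or minus 2.3 kcal/mol, the span's greatest distance from the median; the margin speaks of the shift alone and leaves open whether the continuum model is right; at 2.3 kcal/mol the margin is over half of the median's 3.3 kcal/mol: the rule says which way the barrier shifts rather than how far. Taking this step as the case, 22.7 kcal/mol less 3.3 kcal/mol is 19.4 kcal/mol, and the calculation in the conductor-like model of acetonitrile has 20.8 kcal/mol; the two lie 1.4 kcal/mol apart, inside the margin; the barrier in the gas phase, left as it is, lies 1.9 kcal/mol from the value computed in the conductor-like model of acetonitrile. B3LYP-D3(BJ)/def2-SVP puts this step's gas-phase barrier too low: on the same geometries ωB97M-V/def2-TZVP gives 30.7 kcal/mol.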